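`C[C@@:9]1(C(F)(F)F)[CH2:2][O:6][C:5]1=O>>C[C:9](C(F)(F)F)=[CH2:2].O=[C:5]=[O:6]`

`COC(OC)[C@@:9]1(C)[CH2:2][O:6][C:5]1=O>>COC(OC)[C:9](C)=[CH2:2].O=[C:5]=[O:6]`

The two reactions drawn here belong to one class: read from left to right, each is a loss of carbon dioxide from a beta-lactone ([2+2] cycloreversion to an alkene).

Both reactions start from the same ring and break it in the same way. Each reactant is a beta-lactone, a four-membered ring with one ring oxygen and one carbonyl carbon. Going round the ring, C9 is bonded to C2, C2 to O6, O6 to C5, and C5 back to C9; C2 is a methylene carbon, and C5 carries the carbonyl oxygen. In the trifluoromethyl member and in the dimethoxymethyl member alike, C9-C5 and C2-O6 break, and the ring opens. C9-C2 rises to a double bond, and O6-C5 rises to a double bond. No bond forms between atoms that are unbonded in the reactant. C9 bears a methyl group in both members, and its remaining substituent is the one group that is changed. The trifluoromethyl member has a carbon with three fluorines in that position; the dimethoxymethyl member has a carbon with one hydrogen and two methoxy groups. This group sits directly on C9, a reacting atom of the ring. The products are carbon dioxide, made up of C5, O6 and the carbonyl oxygen, and an alkene with a methylene end at C2 and, at C9, the methyl group and the varied group.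

The geometries come from the gas phase for both media; the barriers are told in electronic energy, all of them at B3LYP-D3(BJ)/def2-SVP; a barrier means, for both members, the height above the reactant at its lowest located minimum; at 1.0 kcal/mol or less a gap counts as too close to call. For the trifluoromethyl member the barrier in the gas phase is 40.2 kcal/mol, for the dimethoxymethyl member it is 38.7 kcal/mol; the gap is 1.5 kcal/mol, and the lower barrier is the dimethoxymethyl member's. The trifluoromethyl member's barrier stands at 39.8 kcal/mol and the dimethoxymethyl member's at 37.8 kcal/mol in a conductor-like polarizable continuum model of toluene; between the two lies a gap of 2.0 kcal/mol, the dimethoxymethyl member being the lower. Set against the gas phase, the conductor-like model of toluene moves the trifluoromethyl member's barrier by -0.4 kcal/mol and the dimethoxymethyl member's by -0.9 kcal/mol; the gap, the dimethoxymethyl member's barrier less the trifluoromethyl member's, goes from -1.5 kcal/mol to -2.0 kcal/mol: a move of 0.5 kcal/mol. For the 196 pairs counted in this class, which 106 reactions make up, 2.2 kcal/mol is the median size of a barrier's move and 0.8 kcal/mol that of a gap's; eight of ten gaps move by 1.6 kcal/mol or less; of the 151 pairs whose gap is called in the gas phase, the order is kept in the conductor-like model of toluene by 145, turned round by none and too close to call for 6; this pair is one of those counted. For a further pair of this class, the gap in the gas phase carries over to the conductor-like model of toluene as it is, within 1.6 kcal/mol in eight cases of ten; a single barrier is another matter: its median move, 2.2 kcal/mol, is at least twice the gap's, 0.8 kcal/mol; these numbers are on the change of medium alone, not on how true the continuum model is. With 0.5 kcal/mol, the move of this pair's gap lies within the 1.6 kcal/mol that eight of ten keep; the order of the two holds, with the dimethoxymethyl member the lower in the gas phase as in the conductor-like model of toluene.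

How often such an estimate holds was counted on some computed cases of the class; for further cases it may hold less often.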